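The nitrile oxide `Clc1ccccc1[C:4]#[N+:8][O-:6]` has a chain of three labelled atoms: C4 is triple-bonded to N8, which bears a formal positive charge, and N8 is single-bonded to O6, which bears a formal negative charge. C4 carries the one substituent of this unit, a phenyl ring with a chlorine atom on the ring carbon next to the point of attachment. The partner `C1[CH:1]=[CH:3]1` is cyclopropene: C1 and C3 are joined by a double bond, each bears one hydrogen, and both are bonded to the same unlabelled methylene carbon, which closes a three-membered ring. The double bond carries no substituent, so nothing in the drawing distinguishes C1 from C3 until a bond is made to one of them. The two ends of the chain, C4 and O6, are the atoms that find partners here: C4 bonds to C1, and O6 bonds to C3. N8 takes no new partner and stays bonded to C4 and O6. The product `Clc1ccccc1[C:4]1=[N:8][O:6][C@H:3]2C[C@@H:1]12` holds the result. Its atoms C4, N8, O6, C3 and C1 make up a five-membered ring, which shares C1-C3 with the three-membered ring, and the methylene carbon remains the bridge between C1 and C3. The formal charges on N8 and O6 are absent from the drawn product. The chlorophenyl ring remains on C4. At the saddle point of this step, the reacting atoms C4, N8, O6, C3 and C1 form a ring of five atoms. The question for this saddle point is the height of its barrier.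

Energies are electronic, at B3LYP-D3(BJ)/def2-SVP; the barrier is counted from the complex of the two partners; each number in a solvent rests on single points at the gas-phase geometries and is set against the gas phase; 0.5 kcal/mol or less counts as about the same. For this ring closure, the calculation gives a barrier of 10.8 kcal/mol in the gas phase. The conductor-like model raises the barrier by 0.4 kcal/mol in acetonitrile and raises it by 0.3 kcal/mol in toluene: both count as about the same as in the gas phase. SMD raises the barrier by 0.5 kcal/mol in acetonitrile and raises it by 0.5 kcal/mol in toluene: both count as about the same as in the gas phase. For each solvent the two continuum models, the conductor-like one and SMD, give barriers within 0.5 kcal/mol of each other. The chlorine atom stays bonded to its ring carbon in reactant and product alike. The charges are IAO charges. The labelled atoms are C4, N8 and O6 of the nitrile oxide unit and C1 and C3 of the three-membered ring: C4-C1 and O6-C3 form, C4-N8 drops from a triple to a double bond, and C1-C3 drops to a single bond. The labelled atoms bear about as much charge, whatever its sign, at the transition state as at the reactant end of the path. In every 100 steps computed alike whose labelled atoms bear about as much charge, signs aside, at the transition state, acetonitrile in the conductor-like model lowers the barrier in 51, raises it in 16 and leaves it about the same in 33: this step belongs to the 33 with about the same barrier; in SMD acetonitrile leaves this step's barrier about the same.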